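`C[C:2]1=[N+:4]([O-:6])CCC1.FC(F)(F)OC[C:9]#[CH:7]`

Notes to self on this cycloaddition. C2 carries a methyl group and belongs to the nitrone ring, which has five members. N4 next to it carries a formal plus charge, and O6 on N4 carries a formal minus charge. On the other partner, C7 is the terminal alkyne carbon with its hydrogen, and C9 carries the methylene group leading to the trifluoromethoxy group.

Drawn out: `C[C:2]1=[N+:4]([O-:6])CCC1.FC(F)(F)OC[C:9]#[CH:7]>>C[C@:2]12CCC[N:4]1[O:6][CH:7]=[C:9]2COC(F)(F)F`.

The step drawn here, read from left to right, is a 1,3-dipolar cycloaddition of a nitrone to an alkyne.

C2-C9 and O6-C7 form, and C2, N4, O6, C7 and C9 close into a new five-membered ring. C2-N4 drops to a single bond. C9-C7 is triple on the left and double on the right.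

The forecaster reasoned that turning C2 into a quaternary centre should push the barrier up. The forecaster judged the group on the alkyne a weak activator. The forecaster reasoned that the linear alkyne must bend on its way in, which should put the barrier above that of a nitrone adding to an alkene. The forecaster reasoned that two new sigma bonds replacing two pi bonds should make the step strongly exothermic. The quaternary centre and the bicyclic frame should give some of that back.

Now the calculation. For the energies, unless something else is named, barriers are counted from the separated molecules and given in electronic energy, in the gas phase, at ωB97M-V/def2-TZVP//B3LYP-D3(BJ)/def2-SVP. The saddle point comes out with a 9.7 kcal/mol barrier at ωB97M-V/def2-TZVP//B3LYP-D3(BJ)/def2-SVP in the gas phase, in electronic energy, above the separated molecules. The blind forecast of 17.0 kcal/mol for the barrier in electronic energy above the separated molecules at ωB97M-V/def2-TZVP//B3LYP-D3(BJ)/def2-SVP in the gas phase came out 7.3 kcal/mol too high.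

Next, the same saddle point in other kinds of energy. The count with zero-point energy shows an 11.2 kcal/mol barrier at ωB97M-V/def2-TZVP//B3LYP-D3(BJ)/def2-SVP in the gas phase, in electronic energy with zero-point energy, above the separated molecules.

The enthalpy of activation is the enthalpy of the saddle point minus that of the separated molecules. Here it appears as a 10.5 kcal/mol barrier at ωB97M-V/def2-TZVP//B3LYP-D3(BJ)/def2-SVP in the gas phase, in enthalpy, above the separated molecules.

Free energy is the next kind, and the harmonic treatment yields a 24.9 kcal/mol barrier at ωB97M-V/def2-TZVP//B3LYP-D3(BJ)/def2-SVP in the gas phase, in free energy (harmonic, 1 atm), above the separated molecules. Treating the low modes after Grimme yields a 25.5 kcal/mol barrier at ωB97M-V/def2-TZVP//B3LYP-D3(BJ)/def2-SVP in the gas phase, in free energy (low modes after Grimme, 1 atm), above the separated molecules. Changing the standard state as well yields a 23.7 kcal/mol barrier at ωB97M-V/def2-TZVP//B3LYP-D3(BJ)/def2-SVP in the gas phase, in free energy (low modes after Grimme, 1 M), above the separated molecules.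

Then the same geometries under other methods. On the geometries optimised at B3LYP-D3(BJ)/def2-SVP, the saddle point's and those of the minima on both sides, the barrier in electronic energy above the separated molecules in the gas phase comes to 4.6 kcal/mol at B3LYP-D3(BJ)/def2-SVP, 5.8 kcal/mol at M06-2X/6-31G(d), 9.6 kcal/mol at PBE0-D3(BJ)/def2-TZVP, 6.8 kcal/mol at ωB97X-D/def2-SVP and 9.7 kcal/mol at ωB97M-V/def2-TZVP.

Continuum solvent comes last. Going from the gas phase to the SMD (solvation model based on density) continuum model of toluene at B3LYP-D3(BJ)/def2-SVP, in electronic energy, raises the barrier, counted from the separated molecules, by 3.2 kcal/mol, and going from the gas phase to the SMD (solvation model based on density) continuum model of acetonitrile at B3LYP-D3(BJ)/def2-SVP, in electronic energy, raises the barrier, counted from the separated molecules, by 5.2 kcal/mol.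

Now where the step leads. The path ends with a reaction energy of -41.0 kcal/mol at ωB97M-V/def2-TZVP//B3LYP-D3(BJ)/def2-SVP in the gas phase, in electronic energy, between the minima at the two ends of the path. The separate molecules give a reaction energy of -50.9 kcal/mol at ωB97M-V/def2-TZVP//B3LYP-D3(BJ)/def2-SVP in the gas phase, in electronic energy, between the separate, relaxed molecules of the two sides. The blind forecast of -40.0 kcal/mol for the reaction energy in electronic energy between the separate, relaxed molecules of the two sides at ωB97M-V/def2-TZVP//B3LYP-D3(BJ)/def2-SVP in the gas phase came out 10.9 kcal/mol too high.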